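Student: In `C[N+:4](C)([O-:1])[CH2:3]/[CH:7]=[CH:9]/C=O>>C[N:4](C)[O:1][C@H:9](C=O)[CH:7]=[CH2:3]`, which bonds are made and broken, and where does this step stand in its class?

Tutor: C9-O1 is the bond to make and C3-N4 the bond to break. As drawn, from left to right, this step is a [2,3]-Meisenheimer rearrangement of an allylic amine oxide. On the left, the reactant is a neutral molecule with two formal charges: N4 carries a positive charge, two methyl groups, O1 with its negative charge, and the methylene carbon C3. From C3 the chain runs to C7, which is double-bonded to C9 in a trans arrangement, and C9 bears one hydrogen and an aldehyde group. On the right, the product carries no formal charges: N4 has its two methyl groups and O1, and O1 is bonded to C9. C9 is a stereocentre with four different neighbours: O1, C7, the aldehyde group and a hydrogen. C7-C3 rises to a double bond, C9-C7 drops to a single bond, and C3 ends as a terminal methylene carbon.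

The two levels differ in how the energy is computed, not in the structures: the geometries are those of B3LYP-D3(BJ)/def2-SVP; a reaction energy is the difference between the reactant and the product, each at its lowest located minimum; the energies are electronic, in the gas phase. This step's reaction energy is -9.8 kcal/mol at B3LYP-D3(BJ)/def2-SVP and -5.9 kcal/mol at B3LYP-D3(BJ)/def2-TZVP: the reaction energy shifts by +3.9 kcal/mol. Among the 91 steps counted for this class, the median shift is +3.5 kcal/mol, with eight of ten between +2.6 kcal/mol and +4.5 kcal/mol; this step, one of those counted, lies inside that span. With a further step of this class in hand, the reaction energy at B3LYP-D3(BJ)/def2-TZVP is estimated as the one at B3LYP-D3(BJ)/def2-SVP plus 3.5 kcal/mol, give or take 1.0 kcal/mol, as far as that span reaches from the median; what the margin covers is the shift's spread among the counted steps, not the error of either level. On this step: -9.8 kcal/mol plus 3.5 kcal/mol gives -6.3 kcal/mol; the calculation at B3LYP-D3(BJ)/def2-TZVP has -5.9 kcal/mol; the two values lie 0.4 kcal/mol apart, inside the margin; without the median shift the two values lie 3.9 kcal/mol apart.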